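In the step `c1cc(ccc1O)-c1c(-c2ccc(O)cc2)cn(c1)C(/[CH:9]=[CH:2]/c1ccc(O)cc1)=O.[cH:1]1[cH:4][cH:3][cH:7]o1>>c1(ccc(O)cc1)-c1c(cn(C([C@@H:9]2[C@@H:2](c3ccc(O)cc3)[C@H:1]3[CH:4]=[CH:3][C@@H:7]2O3)=O)c1)-c1ccc(cc1)O`, the alkene carbon C9 bears a carbonyl group whose other bond goes to the nitrogen of a pyrrole ring carrying two hydroxyphenyl rings, and the alkene carbon C2 bears a hydroxyphenyl ring. In the furan, C1 and C7 are the two carbons bonded to the ring oxygen, and C4 and C3 lie between them. As drawn, the step is a Diels-Alder reaction. The bonds C2-C1 and C9-C7 form, and C9-C2 becomes single. In the furan ring, C1-C4 and C3-C7 drop to single bonds and C4-C3 rises to a double bond.

The forecaster was given the structures, the changing bonds, the method and what was asked, but no number. The forecaster reasoned that the furan would be a poor diene because it would have to give up the stabilisation of its ring. The forecaster argued that the acyl group on the pyrrole nitrogen would be a good acceptor. The hydroxyphenyl group on C2 should donate into the alkene and should lose that conjugation on reaction. The forecaster concluded that these effects would raise the barrier. The forecaster reasoned that the carbonyl group alone would favour early bonding at C2. The forecaster thought that the aryl group on C2 would impede approach there. It reasoned that the same group could stabilise odd-electron or cationic character at C2. The forecaster judged that the bond to C9 could advance and leave charge and spin spread into the benzylic position. The forecaster expected C9-C7 to be the shorter bond at the saddle point and C2-C1 the longer one. A neural network potential named OrbMol v2 yielded both geometries and energies. The potential aims to copy ωB97M-V with def2-TZVPD. A small network trained on similar steps at the potential's target DFT level corrected geometries and energies alike.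

C2-C1 at the saddle, 2.02 Å, is shorter than C9-C7, 2.20 Å. Next to these stand C2-C1 at 1.56 Å at the end of the path and C9-C7 at 1.57 Å at the product end of the path. The blind guess of 2.30 Å for C2-C1 in the transition state is 0.28 Å longer than the calculated value. At the other new bond, the guess of 2.12 Å for C9-C7 is 0.08 Å shorter than the calculated value. The forecaster's expectation that C9-C7 would be the shorter bond at the saddle point did not hold.

Wiberg bond orders and charges were taken from GFN2-xTB. The two new bonds appear as C2-C1 with a bond order of 0.41 at the transition state and C9-C7 with a bond order of 0.31. The alkene unit shows C9-C2 with a bond order of 1.38. The furan ring shows C1-C4 with a bond order of 1.28, C4-C3 with a bond order of 1.56 and C3-C7 with a bond order of 1.32. Which partner gives electrons? The furan has given up electron density at the transition state, and the substrate has taken up electron density at the transition state.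

How high is the step? Gas-phase electronic energy is meant, counted from the separated molecules. The computation gives an activation barrier of 19.8 kcal/mol. The blind guess of 21.0 kcal/mol for the barrier lies 1.2 kcal/mol over the calculated value. The overall balance is an energy change of -9.3 kcal/mol between the isolated, relaxed molecules of both sides. The path was traced from a single initial conformer. The carbonyl group on the alkene lies away from the diene (exo), and the other approach is not told here.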